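How high is the barrier for this ring to turn? Good question, and the way to the answer begins at the drawing: `COc1ccc2c(c1)OC[C@@H](c1c[c:7]([CH2:9][c:1]3c4ccc(OC)cc4[o:6][c:2]3-[c:10]3[c:4]([OH:11])cc(O)c[cH:5]3)c(O)cc1O)C2`

Read it from the far end. A chroman with a methoxy group on its benzene ring carries, on its saturated ring, an aryl ring with hydroxy groups. That aryl ring reaches through C7 to the methylene carbon C9, and C9 is bonded to C1 of a benzofuran, which has a methoxy group of its own. Inside the furan ring, C2 sits between C1 and O6. From C2, the bond C2-C10 leads out to a last benzene ring, and that ring bears a pair of hydroxy groups.

OrbMol v2 (a neural network potential) provided energies and structures.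

Keep your eye on C2-C10, the bond that joins the furan ring to that last benzene ring.

The motion is the passage of two linked aromatic rings through one plane.

Now look at what flanks this bond. Of the four atoms beside the axis, C1 bears a methylene carbon, O6 is bare, C4 bears a hydroxy group and C5 bears a hydrogen.

The drawing leaves several things open. How far does the ring turn, and which atoms pass each other on the way? How near do those atoms come? Do the axis and the angle beside it give way? Does the methylene link stay still?

Take the shape ahead of the energy. The twist about C2-C10 runs from about 40° through 10° at the top of the barrier to about 45°. The torsion C1-C2-C10-C4 is -168° at the top of the barrier. At the top of the barrier C1 faces C5 and O6 faces C4. At the top of the barrier, where C1 meets C5, H9···H5 is down to 1.90 Å. Where O6 passes C4, O6···H11 closes to 1.76 Å at the top of the barrier.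

The potential approximates ωB97M-V in def2-TZVPD.

Now for the axis itself. In the starting form C2-C10 is 1.46 Å, at the top of the barrier 1.47 Å, in the final form 1.46 Å. The angle O6-C2-C10 passes from 116° in the starting form to 114° at the top of the barrier and to 115° in the final form. C9-C1 turns as well on the way, and the torsion C7-C9-C1-C2 is -173° at the top of the barrier.

With the shape in hand, we can return to your question.

The measure is gas-phase electronic energy, from the starting form.

The path climbs to a saddle point 4.0 kcal/mol above the start.

A single starting conformer stands behind the barrier.

The step ends 1.0 kcal/mol above its start, which leaves 3.0 kcal/mol for the reverse step.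

A second flat form, C1 beside C4, was left out.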